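Two bonds have to be made in `O=[C:9]=[CH:1]Cl.COC(=O)OC[CH:5]=[O:8]>>COC(=O)OC[C@H:5]1[C@H:1](Cl)[C:9](=O)[O:8]1`: C1-C5 joins the two reactants through carbon, and C9-O8 joins them through carbon and oxygen, while C1-C9 drops to a single bond and C5-O8 drops to a single bond. The step drawn here, read from left to right, is a [2+2] cycloaddition of a ketene with a carbonyl compound to a beta-lactone.

The ketene is chloroketene, `O=[C:9]=[CH:1]Cl`. Its C9 is the central carbon of the cumulated chain, with a doubly bonded oxygen on one side and a double bond to C1 on the other. That oxygen carries no label, and its bond stands outside the list of changes. C1 is the terminal carbon of the ketene, and it bears one chlorine and one hydrogen. The chlorine is the one substituent other than hydrogen on the two reacting carbons of the ketene.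

The carbonyl compound is an aldehyde, `COC(=O)OC[CH:5]=[O:8]`. Its C5 carries one hydrogen and a methylene group, and its O8 is the carbonyl oxygen, bonded to C5 alone. The chain beyond C5 runs from the methylene carbon through an oxygen to a carbonate carbon, which bears a carbonyl oxygen of its own and a methoxy group. This carbonate group stands next to the methylene group, and none of its bonds is among those that change.

The product is `COC(=O)OC[C@@H:5]1[O:8][C:9](=O)[C@H:1]1Cl`, and it holds a four-membered ring. Going round that ring from O8, one meets C5, then C1, then C9, and so returns to O8. C9 keeps its unlabelled oxygen as a carbonyl group and is now bonded to C1 and O8. C1 keeps its chlorine and its hydrogen and is now bonded to C5 and C9. C5 keeps its hydrogen and the methylene group and is now bonded to C1 and O8. The carbon with the chlorine and the carbon with the carbonate chain are thus neighbours in the ring, joined by the new bond C1-C5. Both are stereocentres in the product as drawn, and neither reactant has a stereocentre. Every atom of the two reactants is found again in the product.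

How far a bond has come means the share that it has made of its change in Wiberg bond order between the path's two ends; energies are electronic, at B3LYP-D3(BJ)/def2-SVP, in the gas phase, counted from the complex of the two partners. This step's barrier is 20.4 kcal/mol and its reaction energy -30.7 kcal/mol. The saddle point has C1-C5 at 2.26 Å (bond order 0.30) and C9-O8 at 1.87 Å (bond order 0.37). There the two forming bonds have come 33% of their way on the mean; in its class, 342 steps computed alike, the median is 34% and eight of ten lie between 29% and 41%: this step lies inside that span. Up to a reaction energy of -30.7 kcal/mol, their median, these steps make up the more downhill half, with saddle points at a median of 32%; the other half at 36%: 4 points apart, the more downhill half the less far along, but step by step the tie is weak (a correlation of +0.33 between reaction energy and progress; under +0.50): in this class the two halves do not part clearly; this step is of the more downhill half. Three classes computed alike, in the order of their median reaction energies, each with that median and with the median of how far the bonds have come at its saddle points: 158 steps of the kind a 1,3-dipolar cycloaddition of an azimine to an alkyne: -51.5 kcal/mol, 30%; this step's own class, 342 steps: -30.7 kcal/mol, 34%; 508 steps of the kind a [1,5]-sigmatropic hydrogen shift: -3.4 kcal/mol, 49%. Within 7 points of the median of this step's class: there lie eight of ten or more of its steps, and so much a next step of the class has to allow for.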